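I have the drawing in front of me: `O=c1o[cH:9][cH:1][cH:3][cH:4]1.COC(OC)[CH:8]=[CH2:5]>>COC(OC)[C@H:8]1[C@@H:4]2C(=O)O[C@@H:9]([CH:1]=[CH:3]2)[CH2:5]1`.

The forecaster thought at once of a single concerted step. As drawn, from left to right, this step is a Diels-Alder reaction of a 2-pyrone with an alkene. Partner A is `O=c1[cH:4][cH:3][cH:1][cH:9]o1`, which bears C1, C3, C4 and C9, and partner B is `[CH2:5]=[CH:8]C(OC)OC`, which bears C5 and C8.

I read the atoms before anything else. Partner A is a six-membered ring. C9 stands beside the ring oxygen, and C4 stands beside the carbonyl carbon. In partner B, C8 carries the acetal carbon with its two methoxy groups, and C5 is the terminal methylene. Two bonds form: C4-C8 and C9-C5. C3-C1 rises to a double bond. C4-C3, C1-C9 and C8-C5 each drop to a single bond. That much I can take from the drawing alone.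

Now the barrier. The forecaster judged the ring to be electron-poor. It expected the alkene to be simple and unactivated. The acetal group should perturb it only weakly. The forecaster concluded that neither partner would be strongly polarized toward the other. The barrier should therefore stand above that of an activated pair.

Next, the two forming bonds. The forecaster reasoned, mistakenly, that the lone pair of the ring oxygen should raise the electron density at C9, when in fact it raises the density at C1 and C4. The forecaster judged C5 to be the accessible end of the alkene. It expected C9-C5 to run ahead and to be the shorter bond at the transition state. C4-C8 should lag and sit longer at that point. The difference should stay moderate, since the acetal group was thought to polarize only weakly.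

Then the look of the transition state. The forecaster pictured a moderately asynchronous concerted path. The transition state should be central, neither very early nor very late.

I fix those items and turn to the calculation, one at a time. I need a convention for the energies. What follows is electronic energy at ωB97M-V/def2-TZVP on geometries from B3LYP-D3(BJ)/def2-SVP in the gas phase wherever nothing else is named, with each barrier counted from the separated molecules.

I begin with the frontier orbitals. Two pairings can be read from the two partners. The gap from the HOMO of partner A to the LUMO of partner B at B3LYP-D3(BJ)/def2-SVP, 6.8 eV, is larger than the gap from the HOMO of partner B to the LUMO of partner A at B3LYP-D3(BJ)/def2-SVP, 5.4 eV.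

I move on to the cost of bending each partner into its shape at the transition state. The electronic distortion energy of partner A at B3LYP-D3(BJ)/def2-SVP in the gas phase, 22.1 kcal/mol, is larger than that of partner B, 11.8 kcal/mol. Against that cost stands the attraction between the partners. The 22.1 kcal/mol of electronic energy to distort partner A, the 11.8 kcal/mol of electronic energy to distort partner B and the electronic interaction energy of -19.3 kcal/mol between them add up to the barrier of 14.6 kcal/mol in electronic energy above the separated molecules at B3LYP-D3(BJ)/def2-SVP in the gas phase.

I commit to the convention I named and take the barrier there. The calculation arrives at a barrier of 19.2 kcal/mol in electronic energy above the separated molecules at ωB97M-V/def2-TZVP//B3LYP-D3(BJ)/def2-SVP in the gas phase. The blind forecast of 24.0 kcal/mol for the barrier in electronic energy above the separated molecules at ωB97M-V/def2-TZVP//B3LYP-D3(BJ)/def2-SVP in the gas phase was 4.8 kcal/mol too high. The whole step comes to a -31.0 kcal/mol reaction energy in electronic energy between the separate, relaxed molecules of the two sides at ωB97M-V/def2-TZVP//B3LYP-D3(BJ)/def2-SVP in the gas phase.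

Now the geometry, one bond at a time. The optimised transition state has C4-C8 measuring 2.28 Å at the transition state. The forecast of 2.45 Å for C4-C8 was 0.17 Å too long. I turn to the other forming bond, and the same structure has C9-C5 measuring 2.12 Å. The forecast of 2.15 Å for C9-C5 was 0.03 Å too long, which counts as a hit. For scale, next come C4-C8 measuring 1.57 Å at the product end of the path and C9-C5 measuring 1.54 Å.

Lengths done, I go to the bond orders. The bond orders are of Wiberg's kind, in the IAO basis and the charges are IAO charges, at B3LYP-D3(BJ)/def2-SVP. The calculation has C4-C8 with a bond order of 0.34 at the transition state and C9-C5 with a bond order of 0.42. Inside partner A I read C3-C1 with a bond order of 1.48, C4-C3 with a bond order of 1.38 and C1-C9 with a bond order of 1.34. In partner B I read C8-C5 with a bond order of 1.47.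

One step remains: how far the new bonds have come. C4-C8 has covered 36% of the way to its product bond order. C9-C5 has covered 43% of the way to its product bond order. The two forming bonds have made 40% of their change in bond order on average. On the look of this structure, the blind forecast that the transition state would be central does not hold: the transition state is early.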